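We begin with the groups around the reacting atoms in `[C@H]1(CCC([N+]([O-])=O)=C(N1C)N(C)Cc1cnc(cc1)Cl)OC[CH:2]=[CH2:8].[C:6](#[N+:3][O-:5])C1CCCCC1>>C1(=C([N+](=O)[O-])CC[C@@H](OC[C@H:2]2[O:5][N:3]=[C:6]([CH2:8]2)C2CCCCC2)N1C)N(C)Cc1cnc(Cl)cc1`. C8 is the terminal methylene end of a double bond, and its neighbour C2 carries a methylene group joined to an ether oxygen on the ring that bears the nitro group. In the nitrile oxide, C6 carries the cyclohexyl group and is triply bonded to N3, and N3 carries O5. Read left to right, the step is a cycloaddition of a nitrile oxide to a terminal alkene. Two bonds form, C8-C6 and C2-O5. C8-C2 drops to a single bond. In the product, C6 and N3 are joined by a double bond.

What can we reason from the drawing? The forecaster was given the structures, the changing bonds, the method and what was asked, and no number. The forecaster reasoned that the ether substituent would give the alkene little electronic activation. It expected the cyclohexyl group to raise the barrier only slightly. The forecaster assumed that bending the linear dipole and partly breaking the alkene pi bond would cost energy. It judged that the exothermic character of the step should keep that cost in check. The forecaster reasoned that dipolar contacts between the nitro-bearing ring and the nitrile oxide would be partly lost at the transition state and would add to the barrier. It expected C8-C6 to be the shorter bond at the saddle point because it pictured the terminal carbon C8 as unhindered. It expected C2-O5 to remain longer because the substituent on C2 should hold that bond back. The origin of structures and energies is a neural network potential named OrbMol v2. The potential approximates ωB97M-V/def2-TZVPD. Geometries and energies both include a correction from a small network taught on related steps at the potential's target DFT level.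

Now we look at the transition state. The computed structure shows a C8-C6 separation of 2.18 Å and C2-O5 at 2.27 Å at the saddle point. The forecast of 2.20 Å for C8-C6 turned out 0.02 Å too long. On the carbon-oxygen contact, the forecast of 2.42 Å for C2-O5 came out 0.15 Å too long. In the product we find C8-C6 measuring 1.51 Å at the path's product end and C2-O5 measuring 1.44 Å in the path's last minimum.

We add that bond orders (Wiberg) and charges were computed with GFN2-xTB. The two new bonds show C8-C6 with a bond order of 0.27 at the saddle point and C2-O5 with a bond order of 0.19. The bonds inside the two partners stand at C8-C2 with a bond order of 1.69, C6-N3 with a bond order of 2.11 and N3-O5 with a bond order of 1.34. Which partner gives up charge? The substrate has given up electron density at the saddle point, and the cyclohexyl nitrile oxide has taken up electron density at the transition state.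

Now the height of the step. Counting starts at the partners' complex, with gas-phase electronic energy. The computation shows an activation barrier of 18.0 kcal/mol. The blind guess of 15.0 kcal/mol for the barrier lay 3.0 kcal/mol too low. The product side comes in with a reaction energy of -44.5 kcal/mol, from one end of the path to the other. The barrier counts from a single arrangement and conformer of the partners, and a lower one may exist.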